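I start with the drawing: `F[C:3]([CH:5]=[CH2:6])=[CH2:2].Fc1cc(F)cc(C[CH:8]=[O:9])c1>>Fc1cc(F)cc(C[C@H:8]2[CH2:6][CH:5]=[C:3](F)[CH2:2][O:9]2)c1`. Fluorine sits on C3, and C3 is bonded to the terminal carbon C2 and to C5. C6 is the other terminal carbon and carries only hydrogens. C8 is the aldehyde carbon, bonded to O9 and to a methylene group that leads to an aromatic ring with two fluorines.

Two bonds form: C6-C8 and C2-O9. A six-membered ring closes through C8, C6, C5, C3, C2 and O9. C5-C3 rises to a double bond. C6-C5 and C3-C2 each drop to a single bond, and so does C8-O9. As drawn, from left to right, this step is a hetero-Diels-Alder reaction of a diene with a heterodienophile. The transition state is exo, and its reacting atoms form a ring of six atoms.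

Now I ask how high the barrier is. Which kind of energy do I quote? From which starting point do I count? I fix my convention: unless something else is named, an energy here is an electronic energy at ωB97M-V/def2-TZVP on geometries from B3LYP-D3(BJ)/def2-SVP in the gas phase and a barrier is counted from the separated molecules. On that footing the calculation has a 27.7 kcal/mol barrier at ωB97M-V/def2-TZVP//B3LYP-D3(BJ)/def2-SVP in the gas phase, in electronic energy, above the separated molecules.

I go through the kinds of energy one at a time. With zero-point energy I write down a 29.8 kcal/mol barrier at ωB97M-V/def2-TZVP//B3LYP-D3(BJ)/def2-SVP in the gas phase, in electronic energy with zero-point energy, above the separated molecules. Enthalpy comes next, with a 28.8 kcal/mol barrier at ωB97M-V/def2-TZVP//B3LYP-D3(BJ)/def2-SVP in the gas phase, in enthalpy, above the separated molecules. For harmonic free energy I have a 43.6 kcal/mol barrier at ωB97M-V/def2-TZVP//B3LYP-D3(BJ)/def2-SVP in the gas phase, in free energy (harmonic, 1 atm), above the separated molecules.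

The treatment after Grimme places each vibration's entropy between that of a harmonic oscillator and that of a free rotor, the softer the vibration, the closer to the rotor, while zero-point energy and enthalpy stay harmonic. With it I reach a 44.3 kcal/mol barrier at ωB97M-V/def2-TZVP//B3LYP-D3(BJ)/def2-SVP in the gas phase, in free energy (low modes after Grimme, 1 atm), above the separated molecules.

The standard state is my next switch. The harmonic treatment stands at a 41.7 kcal/mol barrier at ωB97M-V/def2-TZVP//B3LYP-D3(BJ)/def2-SVP in the gas phase, in free energy (harmonic, 1 M), above the separated molecules. The treatment after Grimme stands at a 42.4 kcal/mol barrier at ωB97M-V/def2-TZVP//B3LYP-D3(BJ)/def2-SVP in the gas phase, in free energy (low modes after Grimme, 1 M), above the separated molecules.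

Next I move the zero. The two partners also form a complex, and that minimum is a starting point of its own. Counted from there, the calculation has a 29.1 kcal/mol barrier at ωB97M-V/def2-TZVP//B3LYP-D3(BJ)/def2-SVP in the gas phase, in electronic energy, above the complex of the two partners. In harmonic free energy I note a 34.4 kcal/mol barrier at ωB97M-V/def2-TZVP//B3LYP-D3(BJ)/def2-SVP in the gas phase, in free energy (harmonic, 1 atm), above the complex of the two partners. With the low modes after Grimme I note a 33.1 kcal/mol barrier at ωB97M-V/def2-TZVP//B3LYP-D3(BJ)/def2-SVP in the gas phase, in free energy (low modes after Grimme, 1 atm), above the complex of the two partners.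

Where does the step lead? It leads to the ring that holds O9. The step has a reaction energy of -26.2 kcal/mol at ωB97M-V/def2-TZVP//B3LYP-D3(BJ)/def2-SVP in the gas phase, in electronic energy, between the minima at the two ends of the path. The step shows a reaction energy of -24.6 kcal/mol at B3LYP-D3(BJ)/def2-SVP in the gas phase, in electronic energy, between the minima at the two ends of the path.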